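Notes on a fork, for later. Read the drawing first. `c1ccc([C:7]#[N+:2][S-:8])cc1` is a chain of three atoms, C7, N2 and S8. C7 carries a phenyl ring and is triple-bonded to N2, N2 has the formal plus charge, and S8 is the bare end with the formal minus charge. `Cl[C:1]#[CH:5]` is the other partner, two carbons joined by a triple bond: C1 carries the chlorine, C5 carries the one hydrogen. So the neighbours of the reacting atoms are fixed from the start: phenyl on C7, nothing on S8, chlorine on C1, hydrogen on C5.

Two ends on the chain, two carbons on the triple bond: two new bonds, and the partners close up into one molecule. The product is a five-membered ring in either case, with sulfur and nitrogen adjacent in it. The phenyl ring and the chlorine stay on their carbons. The only choice is which alkyne carbon meets which end of the chain.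

Pairing one: `c1ccc([C:7]#[N+:2][S-:8])cc1.Cl[C:1]#[CH:5]>>Cl[c:1]1[c:7](-c2ccccc2)[n:2][s:8][cH:5]1`. Here C7-C1 forms and S8-C5 forms. Chlorine and phenyl end up on neighbouring ring carbons, and the hydrogen-bearing carbon sits next to sulfur. This path goes by the name substituted carbon at carbon.

Pairing two: `c1ccc([C:7]#[N+:2][S-:8])cc1.Cl[C:1]#[CH:5]>>Cl[c:1]1[s:8][n:2][c:7](-c2ccccc2)[cH:5]1`. Here C7-C5 forms and S8-C1 forms. Chlorine ends up on the ring carbon bonded to sulfur, and the hydrogen-bearing carbon sits between that carbon and the phenyl-bearing one. This path goes by the name substituted carbon at sulfur.

From the structures one would expect the alkyne to be weakly polarized. The forecaster reasoned that the filled orbital of the chain would be concentrated at sulfur. It expected the carbon bearing chlorine to carry the larger empty-orbital coefficient. The forecaster argued that sulfur should therefore bond to C1 and that C7 should take C5. It thought that this pairing would also keep the chlorine away from the phenyl-bearing carbon. The forecaster expected that the substituted carbon at sulfur path would have the lower barrier.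

The level is ωB97M-V/def2-TZVP//B3LYP-D3(BJ)/def2-SVP in the gas phase, the energies are given in electronic energy and a barrier is counted from the separated molecules, unless something else is named. The blind forecast that the substituted carbon at sulfur path would have the lower barrier does not hold: the barrier in electronic energy above the separated molecules at ωB97M-V/def2-TZVP//B3LYP-D3(BJ)/def2-SVP in the gas phase on the substituted carbon at sulfur path, 12.3 kcal/mol, and that on the substituted carbon at carbon path, 12.4 kcal/mol, are about the same.

Next, the two saddle points themselves. For the bonds, by bond order is meant the Wiberg bond order in the IAO basis, by charge the IAO charge, at B3LYP-D3(BJ)/def2-SVP. Take the pairing of C7 with C1: C7-C1 has made 17% of its change in bond order at the transition state of the substituted carbon at carbon path, and S8-C5 has made 21% of its change in bond order. S8-C5 and C7-C1 are about equally far along at the transition state of the substituted carbon at carbon path. Now C7 with C5 and S8 with C1, where C7-C5 has made 18% of its change in bond order at the transition state of the substituted carbon at sulfur path, and S8-C1 has made 18% of its change in bond order. C7-C5 and S8-C1 are about equally far along at the transition state of the substituted carbon at sulfur path. The transition state is early in both paths.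

Back to the energies of the two saddle points: the barrier in electronic energy above the separated molecules at ωB97M-V/def2-TZVP//B3LYP-D3(BJ)/def2-SVP in the gas phase of the substituted carbon at carbon path and that of the substituted carbon at sulfur path lie 0.1 kcal/mol apart, which counts as about the same. The substituted carbon at sulfur path and the substituted carbon at carbon path lie too close to name a winner.

Charges next, starting with the chain: the two paths are about the same in the charge on C7 and the charge on S8, all at the transition state. The alkyne carbons carry -0.16 e on C1 at the transition state of the substituted carbon at carbon path and -0.22 e on C5. Across the fork, the same two atoms carry -0.10 e on C1 at the transition state of the substituted carbon at sulfur path and -0.27 e on C5.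

Going all the way to the ring, the reaction energy in electronic energy between the separate, relaxed molecules of the two sides at ωB97M-V/def2-TZVP//B3LYP-D3(BJ)/def2-SVP in the gas phase on the substituted carbon at sulfur path, -90.4 kcal/mol, and that on the substituted carbon at carbon path, -90.2 kcal/mol, are about the same. Final check, with the level used for the geometries: the barrier in electronic energy above the separated molecules at B3LYP-D3(BJ)/def2-SVP in the gas phase on the substituted carbon at sulfur path, 8.6 kcal/mol, and that on the substituted carbon at carbon path, 8.6 kcal/mol, are about the same.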